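`CC/[CH:9]=[N+:1](\C)[CH2-:5].c1cc([C:3]#[CH:2])co1`

The ring in which the bonds change has five atoms, C9, N1 and C5 of one partner and C3 and C2 of the other, in the reaction `CC/[CH:9]=[N+:1](\C)[CH2-:5].c1cc([C:3]#[CH:2])co1>>CC[C@H:9]1[N:1](C)[CH2:5][CH:2]=[C:3]1c1ccoc1`.

In the azomethine ylide `[CH2-:5]/[N+:1](C)=[CH:9]/CC`, N1 carries a formal positive charge and a methyl group, C5 is a methylene end with a formal negative charge, and C9 carries an ethyl group and a hydrogen and is double-bonded to N1. In the alkyne `[CH:2]#[C:3]c1ccoc1`, C2 is the terminal carbon with its hydrogen, and C3 carries a furan ring. In the product `CC[C@@H:9]1[C:3](c2ccoc2)=[CH:2][CH2:5][N:1]1C`, C9 is joined to C3 and C5 is joined to C2. The ethyl group, the methyl group and the furan ring stay on the atoms that carried them, C5 keeps its two hydrogens, and N1 and C5 carry no formal charge.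

Two bonds form, C9-C3 and C5-C2. C9-N1 drops to a single bond. C3-C2 is a triple bond in the alkyne and a double bond in the new ring. The step drawn here, read from left to right, is a 1,3-dipolar cycloaddition of an azomethine ylide to an alkyne.

The path can now be followed from the reactant end. Where along the stretch in which C9-C3 and C5-C2 form does the transition state lie? The transition state lies at 16% of the stretch of the path in which the bonds change.

Energies are given in electronic energy at B3LYP-D3(BJ)/def2-SVP in the gas phase and a barrier is counted from the complex of the two partners, unless something else is named. Bond orders are Wiberg bond orders in the IAO basis and charges are IAO charges. The atoms to look at next are C9 and C3, and C5 and C2. 16% into the stretch of the path in which the bonds change, the electronic energy at B3LYP-D3(BJ)/def2-SVP in the gas phase stands at 1.2 kcal/mol above the complex of the two partners; C9-C3 is 2.70 Å long (bond order 0.12), C5-C2 is 2.49 Å long (0.20).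

How high is the barrier? The climb comes out as a 1.2 kcal/mol barrier above the complex of the two partners, in electronic energy at B3LYP-D3(BJ)/def2-SVP in the gas phase and as a 2.5 kcal/mol barrier above the complex of the two partners, in electronic energy at ωB97M-V/def2-TZVP//B3LYP-D3(BJ)/def2-SVP in the gas phase.

How far have the two forming bonds changed at the transition state? At the transition state the two forming bonds stand, on average, at 13% of their change in bond order; under 40% counts as early and over 60% as late, so it is early; the per cent of the stretch measures something else, the place on the way.

Along the path the bonds change in one stage. How long are C9-C3 and C5-C2 where the stretch in which the bonds change stops? 100% into the stretch of the path in which the bonds change, the electronic energy at B3LYP-D3(BJ)/def2-SVP in the gas phase stands at 61.7 kcal/mol below the complex of the two partners; C9-C3 is 1.67 Å long (bond order 0.90), C5-C2 is 1.54 Å long (0.99).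

From the point at 100% of that stretch the energy has 14.4 kcal/mol yet to fall to the minimum at the product end of the path. The calculation finds a -76.1 kcal/mol reaction energy between the minima at the two ends of the path, in electronic energy at B3LYP-D3(BJ)/def2-SVP in the gas phase.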